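`CC(=O)/[CH:2]=[N+:9](/C)[O-:7].C[C:1]([N+](=O)[O-])=[CH2:8]`

With an acetyl group on C2 of the one partner, and a nitro group and a methyl group on C1 of the other, the step is drawn as `CC(=O)/[CH:2]=[N+:9](/C)[O-:7].C[C:1]([N+](=O)[O-])=[CH2:8]>>CC(=O)[C@@H:2]1[N:9](C)[O:7][C@@:1](C)([N+](=O)[O-])[CH2:8]1`. As drawn, from left to right, this step is a 1,3-dipolar cycloaddition of a nitrone to an alkene. The nitrone on the left presents the three-atom unit C2, N9 and O7: C2 carries one hydrogen and the acetyl group, N9 carries a methyl group and a formal positive charge, and O7 carries a formal negative charge. In the alkene on the left, a double bond joins C1 to C8, a methylene end. On the right stands one molecule, `CC(=O)[C@H:2]1[CH2:8][C@:1](C)([N+](=O)[O-])[O:7][N:9]1C`, with a saturated five-membered ring made up of C2, N9, O7, C1 and C8. Two bonds form. The new bond C2-C8 joins the acetyl-bearing carbon to the methylene end, and the new bond O7-C1 joins the oxygen to the nitro-bearing carbon. C2-N9 drops to a single bond. C8-C1 drops to a single bond. The formal charges on N9 and O7 are gone in the product. C1 and C2 are stereocentres in the product as drawn. One set of geometries, optimised at B3LYP-D3(BJ)/def2-SVP, serves both levels; by reaction energy is meant the difference between the separate, relaxed molecules of the two sides; electronic energies in the gas phase are used throughout. At B3LYP-D3(BJ)/def2-SVP this step's reaction energy is -32.1 kcal/mol; at B3LYP-D3(BJ)/def2-TZVP it is -24.2 kcal/mol; that is a shift of +7.9 kcal/mol. Among the 482 steps counted for this class, the shift has its median at +7.3 kcal/mol; +6.2 kcal/mol to +8.4 kcal/mol holds eight of ten; this step, one of those counted, lies inside that span. For a further step of this class, the reaction energy at B3LYP-D3(BJ)/def2-TZVP is estimated as the one at B3LYP-D3(BJ)/def2-SVP plus 7.3 kcal/mol, allowing 1.1 kcal/mol, as far as that span reaches from the median; it is the shift's spread that the margin measures: how near either level comes to the true value is another matter. This step by the rule: -32.1 kcal/mol plus 7.3 kcal/mol comes to -24.8 kcal/mol; the calculation at B3LYP-D3(BJ)/def2-TZVP has -24.2 kcal/mol; the difference, 0.6 kcal/mol, is inside the margin. On the same geometries the more reliable ωB97M-V/def2-TZVP gives this step a reaction energy of -38.1 kcal/mol.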